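Read from the structures as drawn, `C[C:1](=O)[OH:5].OO[CH:2]=[CH2:3]>>C[C:1](=O)[CH:2](OO)[CH2:3][OH:5]` joins acetic acid and vinyl hydroperoxide, and the groups at the reacting atoms are plain to see. In the acid, C1 is the carbonyl carbon: it bears a methyl group and the carbonyl oxygen, and its third neighbour is the hydroxyl oxygen O5, which carries a hydrogen. In the alkene, C2 bears the hydroperoxy group and one hydrogen, and C3 is the methylene end of the double bond. A carbon-carbon bond forms, a carbon-oxygen bond forms, a carbon-oxygen bond breaks and a carbon-carbon double bond becomes a single bond: this pattern the step shares with the other members of its class, steps that start from two molecules, all from a public data set, all recomputed alike. Of a structure only the changing bonds, and which of them have an atom in common, decide on membership; 10 non-hydrogen atoms is the largest member's size. The carbon-oxygen bond that is lost is C1-O5, inside the acid. C1 forms a new bond to C2, the alkene carbon with the hydroperoxy group, and O5 forms a new bond to C3, the methylene end. C2-C3 drops to a single bond. At the saddle point, C1, C2, C3 and O5 form a ring of four atoms. The product `C[C:1](=O)[CH:2](OO)[CH2:3][OH:5]` is a ketone: C2 now bears the acetyl group as well as the hydroperoxy group, and C3 bears the hydroxyl group. Counted from the separated molecules: electronic energies, gas phase, geometries from B3LYP-D3(BJ)/def2-SVP throughout. 60.6 kcal/mol at B3LYP/def2-SVP, 54.8 kcal/mol at B3LYP-D3(BJ)/def2-SVP: this step's barrier moves by -5.8 kcal/mol between the two. That move has a median of -6.4 kcal/mol in its class (179 steps computed alike) and runs from -8.1 kcal/mol to -5.2 kcal/mol in eight of ten: this step lies inside that span. For a next step computed alike expect the barrier at B3LYP-D3(BJ)/def2-SVP within 1.7 kcal/mol of its barrier at B3LYP/def2-SVP plus the class's median: eight of ten or more of the counted steps lay inside. Taken as it is, this step's barrier at B3LYP/def2-SVP misses the one at B3LYP-D3(BJ)/def2-SVP by 5.8 kcal/mol; adding the median gives 54.2 kcal/mol and leaves 0.6 kcal/mol: within the allowance. This step belongs to the 179 steps counted.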